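Here is the problem as it is set. Take the step `[H]/N=C\[C:3](=C)/[N+:8]([O-:6])=[CH:4]/C>>[H]/N=C\[C:3](=C)[CH:4](C)[N:8]=[O:6]`, in which a carbon substituent changes its place between two neighbouring atoms. How high is the barrier, and where does the transition state stand between the two sides? The convention of the answer comes next: energies are given in electronic energy at B3LYP-D3/TZVP in the gas phase, unless something else is named, and a barrier is counted from the reactant as the data set optimised it on its own. The energies are the RGD1 data set's own, at B3LYP-D3/TZVP; the set assigned the saddle point to this reaction with a trained classifier and reports no path followed from it at a DFT level; bond orders and charges are ours, at B3LYP-D3(BJ)/def2-SVP on the data set's geometries.

Now the solution, and you begin with the drawings. What do you see in the reactant? N8 carries a formal positive charge, O6 a formal negative one, and N8 is drawn with a double bond to C4, the carbon that bears a methyl group. N8 also has a single bond to C3, and C3 carries a terminal methylene group and the carbon of an imine group. What do you see in the product? C3 now sits on C4, the formal charges are gone, and N8 is drawn with a double bond to O6.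

Which bonds change, then? C4-C3 forms. C3-N8 breaks. C4-N8 drops to a single bond, and N8-O6 rises to a double bond. Which atoms have to be close at the saddle point? C3, C4 and N8, so the reacting atoms make a ring of three.

What would you guess without a computer? The forecaster reasoned that a closed-shell shift through such a tight ring should be unfavourable. It reasoned that the transition state should therefore take on radical-like or charge-separated character. It expected the bond from C3 to N8 to be largely loosened before the bond to C4 is well formed. The forecaster argued that the methylene and imine groups should stabilise a partly detached C3 by delocalisation. The forecaster thought that the methyl group should help the developing character at C4 mildly. It expected both bridging distances to lie beyond ordinary single-bond lengths, and it expected the forming one to be the slightly longer of the two. The forecaster judged that breaking the bond to nitrogen with only partial compensation should be costly.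

How does the three-membered ring look in the calculation? The saddle point shows lengths of 1.85 Å for C4-C3 and 1.65 Å for C3-N8 at the transition state. On the forming bond: the forecast of 2.15 Å for C4-C3 is 0.30 Å longer than the calculated value. On the breaking bond: the forecast of 2.05 Å for C3-N8 is 0.40 Å longer than the calculated value.

How far has each bond changed there? You need a measure for that: the charges are IAO charges and the bond orders are of Wiberg's kind, in the IAO basis, at B3LYP-D3(BJ)/def2-SVP on the data set's geometries. On the two bonds of the migrating carbon: C4-C3 stands at 50% of its change in bond order at the transition state, and C3-N8 stands at 36% of its change in bond order. By this measure the forming bond is ahead, so the guess that C3-N8 would be largely loosened first did not hold. The calculation also gives a synchronicity of 0.83 at the transition state. On the position of the saddle point: the transition state is central.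

How high is the climb? The calculation gives a 50.1 kcal/mol barrier in electronic energy at B3LYP-D3/TZVP in the gas phase (above the reactant as the data set optimised it on its own). On the barrier: the blind forecast of 36.0 kcal/mol for the barrier in electronic energy at B3LYP-D3/TZVP in the gas phase (above the reactant as the data set optimised it on its own) lies 14.1 kcal/mol under the calculated value.

What about the two sides against each other? The calculation gives a reaction energy of 4.5 kcal/mol in electronic energy at B3LYP-D3/TZVP in the gas phase (between the molecules of the two sides, each as the data set optimised it on its own). For the way back it gives a reverse barrier in electronic energy at B3LYP-D3/TZVP in the gas phase (above the product as the data set optimised it on its own) that comes to 45.6 kcal/mol.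

In short: a barrier of 50.1 kcal/mol in electronic energy at B3LYP-D3/TZVP in the gas phase (above the reactant as the data set optimised it on its own); a central transition state.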